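`CC(C)/[CH:3]=[S+:4]/[O-:1].CN(C)C(=O)[CH:5]=[CH2:2]>>CC(C)[C@H:3]1[S:4][O:1][C@H:5](C(=O)N(C)C)[CH2:2]1`

`CC(C)/[CH:3]=[S+:4]/[O-:1].Clc1cccc([CH:5]=[CH2:2])c1>>CC(C)[C@H:3]1[S:4][O:1][C@H:5](c2cccc(Cl)c2)[CH2:2]1`

The pair shown is made of two reactions of a single class: from left to right as drawn, a 1,3-dipolar cycloaddition of a sulfine (a thiocarbonyl oxide) to an alkene each time.

One thing differs between the two structures: the group on C5, dimethylcarbamoyl in the dimethylcarbamoyl member and 3-chlorophenyl in the 3-chlorophenyl member. Left-hand side, both members: two separate molecules. One is the sulfine, with an isopropyl group on C3, a double bond from C3 to S4, and O1 singly bonded to S4, carrying a formal plus on S4 and a formal minus on O1. The other is a terminal alkene, with C2 as the methylene end and C5 as the substituted end. Right-hand side, both members: one molecule, a five-membered ring running C3, S4, O1, C5, C2 and back to C3.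

New on the right: two bonds, C3-C2 and O1-C5. C3-S4 drops to a single bond, and C2-C5 drops to a single bond. The formal charges on S4 and O1 are gone. No bond between labelled atoms is lost outright.

Now the group. On the left it is attached directly to C5, an alkene carbon, through its carbonyl carbon in the dimethylcarbamoyl member and through a carbon of the phenyl ring in the 3-chlorophenyl member. On the right it is still on C5, now a ring carbon bonded to O1 and C2. That puts the group on an atom whose bonds change. Its chlorine and its two nitrogen methyls are further off.

The reaction energies compared come from the single level B3LYP-D3(BJ)/def2-SVP, for the gas phase; one definition serves both members: right-hand side less left-hand side, taken between the separate, relaxed molecules of the two sides; the same structures, optimised at B3LYP-D3(BJ)/def2-SVP, are used for both kinds of energy, and the harmonic frequencies come from that level; which member has the lower, that is the more negative, reaction energy is said only for differences above 1.0 kcal/mol; each free energy is that of ideal gases at 1 atm and 298.15 K; where two molecules become one, the free motion of two is traded for vibration in one, and the entropy so lost puts the reaction energy in free energy above the electronic one.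

For the reaction energy in electronic energy the calculation returns -47.5 kcal/mol for the dimethylcarbamoyl member and -43.8 kcal/mol for the 3-chlorophenyl member; the difference comes to 3.7 kcal/mol, and the lower value belongs to the dimethylcarbamoyl member.

In free energy, -28.6 kcal/mol is computed as the reaction energy of the dimethylcarbamoyl member, -25.3 kcal/mol as that of the 3-chlorophenyl member: the dimethylcarbamoyl member is lower in reaction energy by 3.3 kcal/mol.

Subtracting the dimethylcarbamoyl member's reaction energy from the 3-chlorophenyl member's gives the energy of a formal exchange: the 3-chlorophenyl member's reaction forwards, the dimethylcarbamoyl member's backwards.

The dimethylcarbamoyl member's reaction energy shifts by +18.9 kcal/mol between electronic energy and free energy; the 3-chlorophenyl member's shifts by +18.5 kcal/mol: the difference goes from +3.7 kcal/mol to +3.3 kcal/mol, a change of 0.4 kcal/mol.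

From 376 reactions of this class 480 pairs were formed and counted: this change of the kind of energy shifts a reaction energy by 18.6 kcal/mol and the difference within a pair by 0.5 kcal/mol, median sizes; in eight pairs out of ten the difference changes by at most 1.0 kcal/mol; a lower member is named in electronic energy in 374 pairs; in free energy that member stays lower in 337, gives way in none, and the call is too close in 37; this pair was itself counted.

On a further pair from this class, carry the difference in electronic energy over unchanged; eight times out of ten the difference in free energy lies within 1.0 kcal/mol of that; the ranking is kept in 337 of 374 ranked pairs; for a single reaction energy the median shift is 18.6 kcal/mol, two times the difference's 0.5 kcal/mol or more; the accuracy of the harmonic treatment is not what these counts test.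

This pair's own difference changes by 0.4 kcal/mol between the two settings, within the rule's 1.0 kcal/mol; in electronic energy as in free energy, the lower reaction energy belongs to the dimethylcarbamoyl member.

How often such an estimate holds was counted on some computed cases of the class; for further cases it may hold less often.

The def2-SVP basis is too small for the bonds of oxidised sulfur. The electronic reaction energies are better taken from ωB97M-V/def2-TZVP, which on the same geometries gives -38.2 kcal/mol for the dimethylcarbamoyl member and -35.6 kcal/mol for the 3-chlorophenyl member.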